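`[CH2:9]=[N+:2]=[N-:6].CC(C)(C)[C:8]#[CH:7]>>CC(C)(C)[C:8]1=[CH:7][N:6]=[N:2][CH2:9]1`

`[CH2:9]=[N+:2]=[N-:6].COC[C:8]#[CH:7]>>COC[C:8]1=[CH:7][N:6]=[N:2][CH2:9]1`

One class holds both reactions shown: taken from left to right as drawn, either one is a 1,3-dipolar cycloaddition of a diazo compound to an alkyne.

The single change between the two structures is the group on C8: a tert-butyl group in the tert-butyl member, a methoxymethyl group in the methoxymethyl member. In both members the left-hand side holds two separate molecules: the diazo compound, with the chain C9, N2, N6, and the alkyne, with C8 triple-bonded to C7. The right-hand side holds one molecule with a five-membered ring made up of C8, C7, N6, N2 and C9. Its new bonds are C9-C8 and N6-C7. C9-N2 drops to a single bond and C8-C7 drops to a double bond. The formal charges on N2 and N6 are gone. On both sides of each reaction, the changed group sits directly on C8, one of the atoms whose bonds change. The tert-butyl member attaches it through a carbon bearing three methyl groups, the methoxymethyl member through a methylene carbon bearing the oxygen of the methoxy end.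

Both reaction energies are defined alike: the difference between the separate, relaxed molecules of the two sides, with the left-hand side subtracted; what is compared throughout is the electronic reaction energy in the gas phase; lower means further towards the negative; at 1.0 kcal/mol or less apart, two reaction energies are too close to call; structures are not part of the comparison: reactants and products are those optimised at B3LYP-D3(BJ)/def2-SVP for both levels.

The tert-butyl member has a reaction energy of -54.2 kcal/mol at B3LYP-D3(BJ)/def2-SVP, the methoxymethyl member one of -55.6 kcal/mol; the difference comes to 1.4 kcal/mol, and the lower value belongs to the methoxymethyl member.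

The reaction energies at B3LYP-D3(BJ)/def2-TZVP are -49.1 kcal/mol (the tert-butyl member) and -50.6 kcal/mol (the methoxymethyl member): the methoxymethyl member is lower in reaction energy by 1.5 kcal/mol.

Subtracting the tert-butyl member's reaction energy from the methoxymethyl member's gives the energy of a formal exchange: the methoxymethyl member's reaction forwards, the tert-butyl member's backwards.

From B3LYP-D3(BJ)/def2-SVP to B3LYP-D3(BJ)/def2-TZVP, +5.1 kcal/mol is the shift of the tert-butyl member's reaction energy and +5.0 kcal/mol that of the methoxymethyl member's; the difference reads -1.4 kcal/mol at B3LYP-D3(BJ)/def2-SVP and -1.5 kcal/mol at B3LYP-D3(BJ)/def2-TZVP and so changes by 0.1 kcal/mol.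

The count for this class covers 566 pairs built from 491 reactions: this change of level shifts a reaction energy by 5.3 kcal/mol and the difference within a pair by 0.6 kcal/mol, median sizes; in eight pairs out of ten the difference changes by at most 1.2 kcal/mol; of 448 pairs with a lower member at B3LYP-D3(BJ)/def2-SVP, that member is still the lower at B3LYP-D3(BJ)/def2-TZVP in 390, the other one in 3, and the call is too close in 55; this pair was itself counted for the class.

Looking ahead to the next pair of this class, the difference at B3LYP-D3(BJ)/def2-TZVP can be put equal to the one at B3LYP-D3(BJ)/def2-SVP, a rule that is off by 1.2 kcal/mol or less eight times out of ten; of the 448 ranked pairs the ranking survives in 390; single reaction energies are shifted at least twice as much, 5.3 kcal/mol against 0.6 kcal/mol in the median; agreement between the two settings is counted; the accuracy of either level is a separate matter.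

Carried over unchanged, this pair's difference would be off by 0.1 kcal/mol, within the 1.2 kcal/mol allowed; at B3LYP-D3(BJ)/def2-SVP as at B3LYP-D3(BJ)/def2-TZVP, the lower reaction energy belongs to the methoxymethyl member.

How often such an estimate holds was counted on some computed cases of the class; for further cases it may hold less often.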